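Question: for the rearrangement `C1CC([C:2]([CH2:4][CH2:3][CH:5]=[CH2:7])=[CH2:1])C1>>C1CC([C:2](=[CH2:4])[CH2:1][CH2:7][CH:5]=[CH2:3])C1`, how far does the computed barrier differ among the levels applied to it?

The answer starts with the bonds. C7-C1 forms and C3-C4 breaks. In the drawn structures C5-C3 rises to a double bond and C4-C2 rises to a double bond. C7-C5 drops to a single bond and C2-C1 drops to a single bond. The cyclobutyl group stays on C2 throughout and takes no part in these changes. Reactant `C=CCCC(=C)C1CCC1` and product `C=CCCC(=C)C1CCC1` are written with the same structure, so the step turns the molecule into itself with its carbon atoms in new roles. At the saddle point the reacting atoms form a ring of six atoms, in the chair shape. The saddle point and the minima on both sides were optimised at B3LYP-D3(BJ)/def2-SVP in the gas phase; every other level is a single point on those geometries.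

Two things are open. What does each of the other levels do to the barrier? How high is the barrier at each of them?

One convention comes ahead of the energies: what follows is electronic energy at B3LYP-D3(BJ)/def2-SVP in the gas phase wherever nothing else is named, with each barrier counted from the reactant at its lowest located minimum.

The shifts come before the barriers, taken by the names of the levels. Going from B3LYP-D3(BJ)/def2-SVP to B3LYP/6-31G(d)//B3LYP-D3(BJ)/def2-SVP, in electronic energy in the gas phase, raises the barrier, counted from the reactant at its lowest located minimum, by 1.4 kcal/mol. Going from B3LYP-D3(BJ)/def2-SVP to B3LYP-D3(BJ)/6-31G(d)//B3LYP-D3(BJ)/def2-SVP, in electronic energy in the gas phase, moves the barrier, counted from the reactant at its lowest located minimum, by 0.7 kcal/mol, which counts as about the same. With another functional and another basis set, going from B3LYP-D3(BJ)/def2-SVP to M06-2X/6-311+G(d,p)//B3LYP-D3(BJ)/def2-SVP, in electronic energy in the gas phase, raises the barrier, counted from the reactant at its lowest located minimum, by 2.8 kcal/mol. Next, going from B3LYP-D3(BJ)/def2-SVP to ωB97X-D/6-311+G(d,p)//B3LYP-D3(BJ)/def2-SVP, in electronic energy in the gas phase, raises the barrier, counted from the reactant at its lowest located minimum, by 5.2 kcal/mol. Finally, going from B3LYP-D3(BJ)/def2-SVP to ωB97X-D/def2-TZVP//B3LYP-D3(BJ)/def2-SVP, in electronic energy in the gas phase, raises the barrier, counted from the reactant at its lowest located minimum, by 5.6 kcal/mol.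

The reaction energy is dealt with briefly. For the geometry's own level the calculation gives a reaction energy in electronic energy between the separate, relaxed molecules of the two sides at B3LYP-D3(BJ)/def2-SVP in the gas phase that comes to 0.0 kcal/mol.

There remain the barriers themselves: with the saddle point and the minima on both sides kept as optimised at B3LYP-D3(BJ)/def2-SVP, the barrier in electronic energy above the reactant at its lowest located minimum in the gas phase comes to 32.9 kcal/mol at B3LYP-D3(BJ)/def2-SVP, 34.2 kcal/mol at B3LYP/6-31G(d), 32.1 kcal/mol at B3LYP-D3(BJ)/6-31G(d), 35.6 kcal/mol at M06-2X/6-311+G(d,p), 38.1 kcal/mol at ωB97X-D/6-311+G(d,p) and 38.4 kcal/mol at ωB97X-D/def2-TZVP.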